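Consider `[H]/N=[C:6](\C)[C:14](=C)/[C:3](C)=[N:11]/N>>[H]/N=[C:6](\C)[N:11](N)[C:3](C)=[C:14]=C`, the first reaction, beside `C=C([C:8](N)=[O:1])[CH:13](O)[OH:10]>>C=C([CH:8](N)[OH:1])[C:13](O)=[O:10]`, the second reaction. How far apart do the barrier of the carbon shift that ends in an allene and the barrier of the double hydrogen transfer that ends in a carboxylic acid group lie, in electronic energy and in free energy?

The first reaction starts from one open-chain molecule with no ring in it. Its backbone is a run of three carbons, C6, C14 and C3. C6 bears a methyl group and a double bond to an imine nitrogen that holds one hydrogen. C14 stands between the two others and bears a methylene end through a carbon-carbon double bond. C3 bears another methyl group and a double bond to N11, and N11 in turn carries an amino group; that end of the molecule is a hydrazone. The molecule thus holds two different carbon-nitrogen double bonds, one at each end of the run, and the methylene end hangs from the carbon that joins them.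

In the product the atoms are joined in a new way. C14-C6 breaks and C6-N11 forms. C6 has kept its methyl group and its imine nitrogen, and its third bond now runs to N11 in place of C14. C3-C14 rises to a double bond and C3-N11 drops to a single bond. N11 ends with three single bonds, to C6, to C3 and to its amino nitrogen. C14 ends with two double bonds, one to C3 and one to the methylene carbon, and that run of three carbons is the allene. The chain of carbons is cut on the way: the imine piece with its methyl group now hangs from the allene through N11 alone. Every hydrogen stays on the atom that held it in the reactant. The reacting atoms C6, C14, C3 and N11 form a ring of four atoms at the saddle point.

The second reaction also starts from one open-chain molecule. Its core is a carbon with a methylene end, flanked by two carbons, C8 and C13. C8 is the carbon of an amide group: it bears an amino group and a double bond to O1. C13 bears one hydrogen, H13, and two hydroxyl groups, one of which is the unit O10-H10. C13 is thus a geminal diol carbon.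

Two hydrogens move across that core. C13-H13 breaks and C8-H13 forms, and H13 passes from one flanking carbon to the other. O10-H10 breaks and O1-H10 forms, and H10 passes from one oxygen to another. C13-O10 rises to a double bond and C8-O1 drops to a single bond. In the product C13 bears a double bond to O10 and a hydroxyl group, and it is now the carbon of a carboxylic acid group. C8 ends with four single bonds, to the core carbon, to its amino group, to the former H13 and to O1, and O1 with H10 is a new hydroxyl group. The amide group and the diol are both gone. Every carbon, nitrogen and oxygen keeps the heavy neighbours it had in the reactant. The methylene end, the amino group and the other hydroxyl group of C13 stand alike on both sides of the arrow. The reacting atoms C8, O1, H10, O10, C13 and H13 form a ring of six atoms at the saddle point.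

Read across, the two drawings share a few features. Each holds a methylene end on a carbon chain, each has an amino group, and each has its reacting atoms in a ring at the saddle point. In each, one bond rises to a double bond and one drops to a single bond, beside the bonds that form and break. The drawings part in what moves. In the first reaction one bond forms and one breaks, and a carbon changes its partner. In the second reaction two bonds form and two break, and two hydrogens change theirs. The first reaction's heavy atoms are carbon and nitrogen, with three nitrogens in all; the second reaction's are carbon, nitrogen and oxygen, with three oxygens and one nitrogen. The first reaction rebuilds its heavy-atom skeleton, and the second reaction leaves its skeleton as drawn.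

Laid side by side, in the second reaction a hydrogen is among the atoms whose bonds form or break, in the first reaction none is; both start from one molecule and end as one; the two are paired because their electronic barriers lie within 5.0 kcal/mol, their heavy atoms within three, they share no molecule and are not of one class.

Each barrier is counted from the minimum at the reactant end of the path; all stand at ωB97M-V/def2-TZVP on geometries from B3LYP-D3(BJ)/def2-SVP in the gas phase. Zero-point and thermal terms come from a frequency calculation at B3LYP-D3(BJ)/def2-SVP, at 298.15 K.

From electronic energy to free energy, the first reaction's barrier in kcal/mol reads 62.7 (electronic energy), 60.6 (zero-point energy added), 60.6 (enthalpy), 61.1 (free energy, harmonic, 1 atm), 60.7 (free energy, low modes after Grimme, 1 M).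

The second reaction's barrier in kcal/mol: electronic energy 63.5; with zero-point energy 58.9; enthalpy 58.3; free energy (harmonic, 1 atm) 59.9; free energy (low modes after Grimme, 1 M) 59.7.

A move of the standard state from 1 atm to 1 M changes neither free-energy barrier: one species goes in and one saddle point comes out in each reaction. Apart from the standard state, the last step moves the first reaction's barrier by about -0.4 and the second's by about -0.3 kcal/mol: the low modes' treatment after Grimme.

In electronic energy and in free energy (low modes after Grimme, 1 M) alike the two barriers lie within 1.0 kcal/mol of each other. Zero-point energy changes the first reaction's barrier less the second's by +2.5, the step to enthalpy by +0.6, the step to free energy by -1.1 and the last step by -0.2 kcal/mol: +1.8 kcal/mol in all, from -0.8 kcal/mol in electronic energy to +1.0 kcal/mol in free energy (low modes after Grimme, 1 M); a plus raises the first reaction's barrier against the second's. No other step moves the gap as far as zero-point energy does; among pairs of this kind (a hydrogen at the changing bonds in one reaction alone; both from one molecule to one) drawn as this one is, computed alike, in which one step leads at all, it is that step in 74 of every 100; zero-point energy and the step to free energy pull against each other. With zero-point energy the second reaction's barrier changes by -4.6 and the first reaction's by -2.1 kcal/mol: the lower step, by 2.5 kcal/mol, is the second reaction's.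

C13-H13 sits on the carbon that carries both hydroxyl groups in the second reaction as drawn, and O10-H10 is one of those two hydroxyl groups. Across both rearrangements, the first reaction has eleven modes above 2,500 cm-1 in the reactant and eleven at the saddle point; the second has seven and five; in both the first count equals the number of bonds to hydrogen atoms; C13-H13 and O10-H10, the two bonds to hydrogen that break in the second reaction, stand beside two such modes that are missing at its saddle point; the first reaction has no bond to hydrogen that breaks and keeps every such mode. Between the bonds to hydrogen and everything else, the first reaction's zero-point step has -0.2 from the modes above 2,500 cm-1 and -1.9 kcal/mol from all other modes together, the second's -9.4 and +4.8 kcal/mol: the part of the modes above 2,500 cm-1 is the lower in the second reaction, by 9.2 kcal/mol. With a shifting carbon on one side and two moving hydrogens on the other, in this pair, as in 79 of 100 of its kind, the lower zero-point step is that of the reaction with a hydrogen among the atoms whose bonds form or break; here every pair of the kind is counted, whichever step leads, and only the two zero-point steps are compared.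

The modes above 2,500 cm-1 are the stretches of the bonds to hydrogen; in the second reaction the two bonds to hydrogen that break have no such stretch at the saddle point, and these stretches' zero-point energy comes off the barrier; of the 9.2 kcal/mol that the modes above 2,500 cm-1 put between the two zero-point steps, all other modes together take back 6.7 kcal/mol.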